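Let us start with what you can read off the drawing of `C[C@@H]1C(=O)[NH:2][CH:6]=[CH:4]1`. It is a ring of five atoms. N2 carries a hydrogen and sits between the ring carbonyl carbon and C6. C6 carries H6 and is joined to C4 by a double bond. C4 in turn is bonded to the ring carbon that bears the methyl group, and that carbon closes the ring at the carbonyl carbon.

What has to happen to reach `C[C@@H]1C(=O)[NH+:2]=[C-:6][CH2:4]1`? H6 moves from one alkene carbon to its neighbour. C6-H6 breaks and C4-H6 forms. C4-C6 drops to a single bond, and C6-N2 rises to a double bond, with a formal negative charge drawn on C6 and a formal positive charge on N2. The three reacting atoms C6, H6 and C4 form a ring of three atoms at the transition state.

What would you expect from the structures alone? The forecaster reasoned that the shift turns a stable alkene into a carbene-like carbon at C6. It expected the product to lie high above the reactant, although donation from the nitrogen lone pair should soften the cost. The forecaster concluded that the transition state would therefore look like the product and be late. It expected the barrier to stand only a little above the reaction energy. On the sequence, the forecaster pictured C6-H6 stretching while H6 swings toward a bridging position, and it expected C4-H6 to tighten only afterwards. The forecaster thought that the migration would pass one saddle with no resting place on the way.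

Now walk along the path with me. Two conventions come before any number: energies are given in electronic energy at B3LYP-D3(BJ)/def2-SVP in the gas phase, unless something else is named, and a barrier is counted from the minimum at the reactant end of the path, and the bond orders are of Wiberg's kind, in the IAO basis.

Keep your eye on H6 and its two carbon partners. According to the calculation, at 26% of the stretch of the path in which the bonds change the electronic energy at B3LYP-D3(BJ)/def2-SVP in the gas phase is 55.4 kcal/mol above the minimum at the reactant end of the path, with C4-H6 at 1.55 Å (bond order 0.19), C6-H6 at 1.20 Å (0.73).

Where is the top? In the calculation the transition state lies at 46% of the stretch of the path in which the bonds change. On that question of position, the blind forecast that the transition state would be late does not hold: judged by how far the bond changes have come, the transition state is central.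

How high is it? The calculation gives a barrier of 61.9 kcal/mol in electronic energy above the minimum at the reactant end of the path at B3LYP-D3(BJ)/def2-SVP in the gas phase. Beside it stands a barrier of 59.4 kcal/mol in electronic energy above the minimum at the reactant end of the path at ωB97M-V/def2-TZVP//B3LYP-D3(BJ)/def2-SVP in the gas phase. On the height, the blind forecast of 58.0 kcal/mol for the barrier in electronic energy above the minimum at the reactant end of the path at B3LYP-D3(BJ)/def2-SVP in the gas phase came out 3.9 kcal/mol too low.

Do the two bonds to H6 change one by one? Look at where each has its midpoint: C6-H6 reaches half of its change at 46% of the stretch of the path in which the bonds change, and C4-H6 reaches half of its change at 48% of that stretch. On the sequence, the blind forecast that C6-H6 would change before C4-H6 along the path stays open: the calculation does not settle it.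

Now go on toward the product end and look again at H6 between its two carbons. According to the calculation, at 94% of the stretch of the path in which the bonds change the electronic energy at B3LYP-D3(BJ)/def2-SVP in the gas phase is 43.5 kcal/mol above the minimum at the reactant end of the path, with C4-H6 at 1.13 Å (bond order 0.85), C6-H6 at 1.79 Å (0.07). With the path already this far down, the barrier at this level stands further above the reaction energy than the forecaster expected.

And the course of the path as a whole? Here the blind forecast that the path would run in one stage holds: the path runs in one stage.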